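Which groups sit on or next to the reacting atoms? In the reactant, `CCC(=O)[C@@:6](C)([CH2:7][CH:1]=[CH2:4])[CH:5]=[CH2:2]`, C6 carries four carbon groups: a methyl group, the carbonyl carbon of an ethyl ketone, the allyl group that begins at C7, and the vinyl group that begins at C5. The carbonyl group and the methyl group therefore stand directly on a reacting atom, and the four different groups make C6 a stereocentre as drawn. C7, C2 and C4 are methylene carbons, while C1 and C5 each carry one hydrogen. Of the reacting atoms, C6 alone bears a substituent.

How are the reacting atoms linked? Read as a chain, they run C2, C5, C6, C7, C1, C4. That makes six carbons with a double bond at each end, C5-C2 at one end and C4-C1 at the other. C6 and C7 stand in the middle of the chain, and the methylene carbons C2 and C4 stand at its two ends.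

What does the other end of the step look like? The product is `CCC(=O)/[C:6](C)=[CH:5]/[CH2:2][CH2:4][CH:1]=[CH2:7]`, an open chain like the reactant, with the ethyl ketone still in place.

As drawn, from left to right, this step is a Cope rearrangement.

Which bonds change? C4-C2 forms, a new bond between the two methylene ends of the chain. C7-C6 breaks, the bond in the middle of the chain. C1-C7 rises to a double bond, and so does C6-C5. C4-C1 drops to a single bond, and C5-C2 drops to a single bond as well.

Where do the groups stand in the product? C6 is now an alkene carbon, joined to C5 by a double bond and still holding the methyl group and the carbonyl carbon, so the stereocentre of the reactant is gone and the carbonyl group sits directly on the new alkene. C7 has become the methylene end of a terminal alkene, with C1 as its partner. C2 and C4 are two neighbouring methylene carbons that link the two alkenes.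

What shape do the reacting atoms take between the two ends? At the saddle point, C2, C5, C6, C7, C1 and C4 form a ring of six atoms, and this ring is a chair.

Counted from the minimum at the reactant end of the path, the energies are electronic, at B3LYP-D3(BJ)/def2-SVP in the gas phase; how far a bond has come is measured by the share made of its change in Wiberg bond order from end to end of the path. The barrier comes to 26.5 kcal/mol, the reaction energy to -6.4 kcal/mol. At the saddle point C4-C2 measures 2.22 Å (bond order 0.38) and C7-C6 measures 2.17 Å (bond order 0.40).

48%: so far, on the mean, the two forming and breaking bonds have come at the saddle point; over 509 steps of the class, computed alike, the median is 49%, and the middle eight tenths run from 47% to 53%: this step lies at the lower edge of that span, within a point of its end. Halved at the median of their reaction energies, -2.0 kcal/mol, these steps show a median of 48% at the saddle points of the half with the lower reaction energies and of 50% in the other half: in this class the bonds have come less far at the saddle points of the steps with the lower reaction energies; this step is of the half with the lower reaction energies. Three classes, computed alike and ordered by their median reaction energies, each with that median and, behind it, the median of how far the bonds have come at its saddle points: a 1,3-dipolar cycloaddition of a nitrile imine to an alkyne, 149 steps: -107.9 kcal/mol, 15%; a hetero-Diels-Alder reaction of a diene with a heterodienophile, 614 steps: -15.4 kcal/mol, 43%; this step's class, 509 steps: -2.0 kcal/mol, 49%. Within 4 points of the median of this step's class: there lie eight of ten or more of its steps, and so much a next step of the class has to allow for; less far the lower that next step's reaction energy. B3LYP-D3(BJ)/def2-SVP puts this step's barrier too low: on the same geometries ωB97M-V/def2-TZVP gives 34.5 kcal/mol.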